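`O=[N+]([O-])c1ccc(-c2ccc[c:2]([N:1]=[N+:6]=[N-:9])[n:5]2)cc1>>O=[N+]([O-])c1ccc(-c2ccc[c:2]3[n:1][n:6][n:9][n:5]23)cc1`

`c1cc(-c2ccoc2)[n:5][c:2]([N:1]=[N+:6]=[N-:9])c1>>c1cc(-c2ccoc2)[n:5]2[n:9][n:6][n:1][c:2]2c1`

Each of the two reactions drawn here, read from left to right, is an azide-tetrazole ring closure.

Both reactions share one reacting core: a pyridine ring with an azide chain on the ring carbon C2, next to the ring nitrogen N5. The chain runs from N1, bonded to C2, through the central N6 to the terminal N9; as drawn, N6 carries a formal positive charge and N9 a formal negative one. In the 4-nitrophenyl member and the 3-furyl member alike, N5-N9 forms, joining the end of the chain to the ring nitrogen, and no bond breaks as drawn. C2-N1 gains double-bond character, and the formal charges on N6 and N9 are gone from the drawn product. Each product contains a five-membered tetrazole ring, with four nitrogen atoms and one carbon atom, fused to the six-membered ring. The two rings share C2 and N5. The one group that is changed stands on the unlabelled ring carbon on the other side of N5, so it sits next to an atom that gains a bond, and it holds no reacting atom itself. In the 4-nitrophenyl member this group is a benzene ring, bonded through the carbon opposite its nitro group. In the 3-furyl member it is a five-membered furan ring, bonded through a carbon one atom removed from the ring oxygen. The group stays intact in each product.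

A barrier means, for both members, the height above the reactant at its lowest located minimum; the barriers are told at B3LYP-D3(BJ)/def2-SVP, in the gas phase, all of them; a gap is called only where it is larger than 1.0 kcal/mol; both kinds of energy are asked on one set of geometries, optimised at B3LYP-D3(BJ)/def2-SVP, with the harmonic frequencies from there; the free energies are for 298.15 K, each molecule taken as an ideal gas at 1 atm. The 4-nitrophenyl member comes to a barrier of 21.4 kcal/mol in electronic energy, the 3-furyl member to one of 19.6 kcal/mol: the 3-furyl member has the lower one, by 1.8 kcal/mol. In free energy the calculation gives 22.3 kcal/mol for the 4-nitrophenyl member and 20.1 kcal/mol for the 3-furyl member; between the two lies a gap of 2.2 kcal/mol, the 3-furyl member being the lower. Between electronic energy and free energy the two barriers move by +0.9 kcal/mol (the 4-nitrophenyl member) and +0.5 kcal/mol (the 3-furyl member); the gap between the two, counted as the 3-furyl member's barrier less the 4-nitrophenyl member's, changes from -1.8 kcal/mol to -2.2 kcal/mol, by 0.4 kcal/mol. Taking the counted pairs of the class together, 424 pairs of 368 reactions, by size, the median move is 0.3 kcal/mol for a barrier and 0.1 kcal/mol for a gap, and eight gaps of ten move by 0.3 kcal/mol or less; the order that is called in electronic energy, in 82 pairs, stands in free energy in 79, is turned round in none and is too close to call in 3; this pair is among those counted. For a further pair of this class, the gap in free energy is usually found within 0.3 kcal/mol of the gap in electronic energy; against a gap's 0.1 kcal/mol, a barrier's own median move is 0.3 kcal/mol: twice as much or more; these numbers are on the change of the kind of energy alone, not on how true the harmonic treatment is. For this pair the gap's move is 0.4 kcal/mol: beyond the 0.3 kcal/mol of eight in ten; and the order stands: the lower barrier is the 3-furyl member's in electronic energy and in free energy.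

How often such an estimate holds was counted on some computed cases of the class; for further cases it may hold less often.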